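On seeing the structures, the forecaster thought of an acyl migration within one molecule. What can be read off the drawing without any calculation? The reactant is `[H]/N=N/N(C)OC(N)=O`, and the labelled reaction is `[H]/[N:8]=[N:7]/N(C)[O:4][C:9](N)=O>>[H]/[N:8]=[N+:7](/N(C)[O-:4])[C:9](N)=O`. The carbamoyl carbon C9 sits on the oxygen O4. In the product `[H]/[N:8]=[N+:7](\[C:9](N)=O)N(C)[O-:4]` it sits on N7, the central nitrogen of the chain. C9-N7 forms and C9-O4 breaks. The product as drawn carries a formal positive charge on N7 and a formal negative charge on O4. The reacting atoms form a ring of four atoms at the saddle point.

How eager are the two partners for the new bond? The forecaster reasoned that the lone pair on N7 should be poorly available, being part of an azo linkage. It thought that the amino group on C9 would make this carbon a reluctant acceptor. The forecaster judged the oxygen to be a mediocre leaving group. It reasoned that the separated charges of the product would find no stabilisation without a solvent. The forecaster concluded that the step should cost energy overall and should have a high barrier. It inferred that the transition state should then look like the product side, with the new bond to nitrogen already short and the bond to oxygen clearly stretched.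

What has to be known before anything else? The geometry at the saddle point, beginning with the new bond. The optimised structure has C9-N7 at 1.79 Å at the transition state, to be set beside C9-N7 at 1.54 Å at the product end of the path. The blind forecast of 1.75 Å for C9-N7 at the transition state was 0.04 Å too short, which counts as a hit.

And the bond that is given up? The path starts with C9-O4 at 1.39 Å at the reactant end of the path, and at the saddle point the same contact appears as C9-O4 at 1.91 Å at the transition state. As to this second distance, the forecast of 1.85 Å for C9-O4 was 0.06 Å too short, which counts as a hit.

Is this stationary point a true saddle point, and what moves in it? The frequency analysis yields a single imaginary frequency of 343i cm-1. Within that motion, of the stretching of the two forming and breaking bonds in the imaginary mode, C9-O4 makes up 67%.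

Lengths alone do not tell how far each bond has come, and a further measure is needed. A word on definitions: charges are IAO charges and bond orders are Wiberg bond orders in the IAO basis, at B3LYP-D3(BJ)/def2-SVP. By that measure, C9-N7 stands at 59% of its change in bond order at the transition state, and C9-O4 stands at 63% of its change in bond order. Which of the two is further along? In the calculation, at the transition state, C9-O4 and C9-N7 are about equally far along, with a synchronicity of 0.97 at the transition state. The neighbouring nitrogen-nitrogen link is drawn double on both sides, and the computed structure shows N7-N8 with a bond order of 1.55 at the transition state. Where does the oxygen stand in charge? The analysis assigns -0.29 e on O4 at the reactant end of the path and -0.50 e on O4 at the transition state. For the two bonds as a pair, on average the two forming and breaking bonds stand at 61% of their change in bond order. On the position of the saddle point along the path, the blind forecast that the transition state would be late holds: the transition state is late.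

Now the energies, which need a convention: energies are given in electronic energy at ωB97M-V/def2-TZVP//B3LYP-D3(BJ)/def2-SVP in the gas phase, unless something else is named, and a barrier is counted from the minimum at the reactant end of the path. How do the two ends of the path compare? The computed result is a reaction energy of 30.3 kcal/mol in electronic energy between the minima at the two ends of the path at ωB97M-V/def2-TZVP//B3LYP-D3(BJ)/def2-SVP in the gas phase. How high is the climb, and how does the answer depend on the method? The geometry level itself yields a barrier in electronic energy above the minimum at the reactant end of the path at B3LYP-D3(BJ)/def2-SVP in the gas phase that comes to 42.2 kcal/mol. A second functional on the same structures returns a barrier in electronic energy above the minimum at the reactant end of the path at M06-2X/def2-TZVP//B3LYP-D3(BJ)/def2-SVP in the gas phase that comes to 49.7 kcal/mol. The reference method of this account arrives at a barrier in electronic energy above the minimum at the reactant end of the path at ωB97M-V/def2-TZVP//B3LYP-D3(BJ)/def2-SVP in the gas phase that comes to 47.7 kcal/mol. The blind forecast of 39.0 kcal/mol for the barrier in electronic energy above the minimum at the reactant end of the path at ωB97M-V/def2-TZVP//B3LYP-D3(BJ)/def2-SVP in the gas phase was 8.7 kcal/mol too low.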